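`C[CH:9]=[C:2]=O.C1CO[CH:4]=[CH:8]C1>>C[C@@H:9]1[C:2](=O)[C@H:8]2CCCO[C@@H:4]12`

`C=C[CH:9]=[C:2]=O.C1CO[CH:4]=[CH:8]C1>>C=C[C@@H:9]1[C:2](=O)[C@H:8]2CCCO[C@@H:4]12`

The pair shown is made of two reactions of a single class: from left to right as drawn, a [2+2] cycloaddition of a ketene with an alkene to a cyclobutanone each time.

The single change between the two reactions is one group on C9: the methyl member carries a methyl group there, and the vinyl member carries a vinyl group. The left-hand side of each reaction holds two molecules. One is the ketene, in which C9 is doubly bonded to C2 and C2 is doubly bonded to oxygen. The other, common to both members, is a six-membered ring containing one oxygen, with a double bond between C4 and C8; C4 is the ring carbon bonded to that oxygen. The right-hand side holds one molecule, the cyclobutanone, in which C9, C2, C8 and C4 make a four-membered ring that shares the C8-C4 bond with the six-membered ring. C2 is its carbonyl carbon. For both members, two bonds form: C9-C4 and C2-C8. C9-C2 drops to a single bond, and C8-C4 drops to a single bond. The changed group stands directly on C9, an atom whose bonds change, on both sides. On the left-hand side, C9 is the ketene carbon that holds no oxygen; on the right-hand side, it is the ring atom between C2 and C4.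

Only the medium changes; the reaction energies stay electronic and at B3LYP-D3(BJ)/def2-SVP; lower means further towards the negative; at 1.0 kcal/mol or less apart, two reaction energies are too close to call; reactants and products keep their gas-phase structures, and the solvent model is applied to these in a single-point calculation; both reaction energies are defined alike: the difference between the separate, relaxed molecules of the two sides, with the left-hand side subtracted.

The methyl member's reaction energy in the gas phase amounts to -24.6 kcal/mol, the vinyl member's to -19.4 kcal/mol; the difference comes to 5.2 kcal/mol, and the lower value belongs to the methyl member.

Taken in a conductor-like polarizable continuum model of toluene, the reaction energy is -25.1 kcal/mol in the methyl member's case and -19.6 kcal/mol in the vinyl member's: a difference of 5.5 kcal/mol, and the methyl member lies lower.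

The difference, the vinyl member's reaction energy less the methyl member's, is what a formal exchange would cost or give: the vinyl member's reaction forwards together with the methyl member's backwards.

As the medium changes, the methyl member's reaction energy shifts by -0.5 kcal/mol, the vinyl member's by -0.2 kcal/mol; that takes the difference from +5.2 kcal/mol to +5.5 kcal/mol: a change of 0.3 kcal/mol.

For 45 pairs from 58 reactions of the class, the median sizes are 0.8 kcal/mol for the shift of a reaction energy and 0.3 kcal/mol for the change of a difference; in eight pairs out of ten the change stays at 0.4 kcal/mol or less; of 39 pairs with a lower member in the gas phase, that member is still the lower in the conductor-like model of toluene in 39, the other one in none, and the call is too close in none; that count includes this pair.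

If the pair is a new one of this class, no correction is applied: the difference in the gas phase is taken over in the conductor-like model of toluene, and eight times out of ten that misses by 0.4 kcal/mol or less; in 39 of the 39 ranked pairs the lower member stays the same; the 0.3 kcal/mol of a difference compares with 0.8 kcal/mol for a reaction energy on its own: at least double; the counts compare one setting with the other and give no verdict on the continuum model.

For this pair the rule is off by 0.3 kcal/mol, a miss within the 0.4 kcal/mol that covers eight pairs in ten; in the gas phase as in the conductor-like model of toluene, the lower reaction energy belongs to the methyl member.

How often such an estimate holds was counted on some computed cases of the class; for further cases it may hold less often.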